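On seeing `C=[C:2](N)[NH2:1]` and `C=[CH:6]N`, the forecaster thought of a ring of four reacting atoms: C2, N1, H6 and C6. The bonds that change can be read off the drawn reaction, `C=[C:2](N)[NH2:1].C=[CH:6]N>>C=[C:6](N)[C:2](=C)N.[NH3:1]`. C2-C6 forms and N1-H6 forms, while C6-H6 breaks and C2-N1 breaks, and the products are `C=C(N)C(=C)N` and `N`.

What would one have to know to name a barrier from this alone? The forecaster reasoned that the hydrogen would have to shift in a bent arrangement between a carbon and a nitrogen. It reasoned that the vinylic bond from carbon to hydrogen should be strong and poorly oriented for such a transfer. The amino groups were expected to help somewhat on both carbons. The forecaster concluded that the ring and the poor overlap at the hydrogen should make the step costly.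

And where would the transition state lie between the two sides? The forecaster argued that the bonds given up and the bonds won should be close to balanced in strength. It inferred that the products would lie not much below the reactants, and that the transition state should therefore look about equally like both sides. The forecaster pictured a central transition state. It expected the new carbon-carbon bond to be well short of its final length there, and it expected the bond from C6 to H6 to be stretched but not broken.

The RGD1 data set reports no path followed from this saddle point at a DFT level; it assigned the saddle point to this reaction with a trained classifier. The saddle point and the energies are the set's: electronic energies at B3LYP-D3/TZVP in the gas phase, each side as the set optimised it, each molecule on its own. Ours, at B3LYP-D3(BJ)/def2-SVP on the set's geometries, are the bond orders (Wiberg, IAO basis) and the IAO charges.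

The first thing to ask is how close the two carbons stand at the saddle point. The optimised structure has C2-C6 at 2.33 Å at the transition state. On this distance, the forecast of 2.10 Å for C2-C6 is 0.23 Å shorter than the calculated value. What bond order goes with that separation? The analysis assigns a bond order of 0.27 for C2-C6.

Next comes the hydrogen, and the question is where it sits between C6 and N1. The geometry shows C6-H6 at 1.90 Å and N1-H6 at 1.06 Å. The forecast of 1.38 Å for C6-H6 is 0.52 Å shorter than the calculated value. In bond orders the hydrogen has a bond order of 0.11 for C6-H6 and a bond order of 0.72 for N1-H6.

That leaves the bond to the departing nitrogen. It is found with C2-N1 at 1.52 Å, and with a bond order of 0.86 for C2-N1.

How far has each of the four bonds come at the transition state? For the two bonds at the hydrogen, C6-H6 stands at 88% of its change in bond order, and N1-H6 stands at 76% of its change in bond order. For the two bonds at C2, C2-C6 stands at 26% of its change in bond order, and C2-N1 stands at 24% of its change in bond order. Set against each other, at the transition state, C2-C6 is less advanced than C6-H6, and N1-H6 is further along than C2-N1 at the transition state. Over the whole ring, the four forming and breaking bonds have made 54% of their change in bond order on average at the transition state. As to the place of the saddle point between the two sides, the blind forecast that the transition state would be central holds: this is a central transition state.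

Only the energies remain to be asked for. What does the exchange of bonds come to between the two sides? The calculation finds a reaction energy that comes to -4.4 kcal/mol. For the way back it has a reverse barrier of 78.4 kcal/mol above the separate products. How high, finally, is the forward climb? The saddle point stands at a barrier of 74.0 kcal/mol above the separate reactants. Regarding that height, the blind forecast of 58.0 kcal/mol for the barrier lies 16.0 kcal/mol under the calculated value.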